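These are notes to self, so the structures come before anything else. The five-membered ring of `O=C1CC[N+:1](=[CH2:5])[N-:4]1` holds a carbonyl group, two methylene groups and two nitrogens. N4 carries the formal negative charge and sits directly beside the carbonyl carbon. N1 carries the formal positive charge, has a ring methylene group on its other side, and is double-bonded to C5, an exocyclic methylene end with nothing on it but two hydrogens. The partner `c1cncc([C:9]#[CH:3])c1` is a terminal alkyne: C9 bears the pyridine ring, attached meta to the ring nitrogen, and C3 bears one hydrogen.

The drawn reaction is `O=C1CC[N+:1](=[CH2:5])[N-:4]1.c1cncc([C:9]#[CH:3])c1>>O=C1CC[N:1]2[CH2:5][C:9](c3cccnc3)=[CH:3][N:4]12`.

As drawn, from left to right, this step is a 1,3-dipolar cycloaddition of an azomethine imine to an alkyne.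

Reading the two sides against each other, C5-C9 forms and N4-C3 forms, so the pyridine ring ends up on the carbon bonded to C5, and C3 keeps its hydrogen and ends up on N4. C5-N1 drops to a single bond, and C9-C3 goes from triple to double as drawn. The product as drawn has two five-membered rings sharing a nitrogen-nitrogen bond and carries no formal charges.

Conventions for these notes, before any numbers. Unless the sentence names something else, read every energy as electronic energy at B3LYP-D3(BJ)/def2-SVP in the gas phase and every barrier as measured from the complex of the two partners. Also, charges are IAO charges and bond orders are Wiberg bond orders in the IAO basis.

Still open: where the transition state sits on the path, how high it stands, and how the two new bonds share out their change.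

Watch C5 and C9 on one side, N4 and C3 on the other. 26% into the stretch of the path in which the bonds change, the electronic energy at B3LYP-D3(BJ)/def2-SVP in the gas phase stands at 14.2 kcal/mol above the complex of the two partners; C5-C9 is 2.48 Å long (bond order 0.15), N4-C3 is 2.27 Å long (0.18).

Where does the transition state lie? The transition state comes at 40% of the stretch of the path in which the bonds change.

How high is the barrier there? The calculation gives a barrier that comes to 16.2 kcal/mol above the complex of the two partners, in electronic energy at B3LYP-D3(BJ)/def2-SVP in the gas phase. Right beside it stands a barrier that comes to 18.4 kcal/mol above the complex of the two partners, in electronic energy at ωB97M-V/def2-TZVP//B3LYP-D3(BJ)/def2-SVP in the gas phase.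

And how far have the two new bonds come at that point? At the transition state the two forming bonds stand, on average, at 29% of their change in bond order; under 40% counts as early and over 60% as late, so it is early; the per cent of the stretch measures something else, the place on the way.

Is either of C5-C9 and N4-C3 in front there? At the transition state, C5-C9 and N4-C3 are about equally far along.

Do C5-C9 and N4-C3 change together or one after the other? Along the path C5-C9 and N4-C3 change together.

Then C5-C9 and N4-C3 once more, at the next point on the path. 50% into the stretch of the path in which the bonds change, the electronic energy at B3LYP-D3(BJ)/def2-SVP in the gas phase stands at 14.6 kcal/mol above the complex of the two partners; C5-C9 is 2.15 Å long (bond order 0.44), N4-C3 is 2.02 Å long (0.46).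

The path goes on beyond the point at 50% of that stretch: the energy there is still 67.0 kcal/mol above the minimum at the product end of the path. The calculation finds a reaction energy of -52.4 kcal/mol between the minima at the two ends of the path, in electronic energy at B3LYP-D3(BJ)/def2-SVP in the gas phase.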